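Which groups sit on or next to the reacting atoms in `COC[CH2:1][CH2:6][S@@+:7](C)[CH2-:9]>>C[S:7][CH3:9].COC[CH:1]=[CH2:6]`? On the left, C1 carries H1 and a methoxymethyl group, and it is bonded to C6. C6 is a methylene group joined to the positively charged sulfur S7. S7 also carries a methyl group and C9, the carbon with the formal negative charge. So what must change? The H1-C9 bond forms, while the H1-C1 and C6-S7 bonds break. C1-C6 rises to a double bond. As drawn, from left to right, this step is an alpha',beta elimination of a free sulfonium ylide over five centres, the ylide carbon taking the beta hydrogen, giving an alkene and a sulfide.

What would you expect from the structures alone? The forecaster reasoned that C9 would act as an internal base toward H1. It thought the methoxymethyl group should slightly acidify H1 and help the proton transfer. The forecaster assumed that proton transfer and carbon-sulfur cleavage would be concerted. In the forecaster's view any path that neutralises the separated charges should gain a large amount of energy. The forecaster judged that this large driving force should ease the barrier. For the whole step, it reasoned that two closed-shell neutral molecules would replace a high-energy ylide. It argued that the new carbon-hydrogen bond at C9 and the new carbon-carbon double bond should outweigh the bonds that break. The forecaster expected a strongly downhill step from this.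

Now you need a convention: barriers are counted from the reactant at its lowest located minimum; unless something else is named they are given in electronic energy, in the gas phase, at ωB97M-V/def2-TZVP//B3LYP-D3(BJ)/def2-SVP. How high is the climb? The calculation gives a 15.7 kcal/mol barrier in electronic energy above the reactant at its lowest located minimum at ωB97M-V/def2-TZVP//B3LYP-D3(BJ)/def2-SVP in the gas phase. The blind forecast of 18.0 kcal/mol for the barrier in electronic energy above the reactant at its lowest located minimum at ωB97M-V/def2-TZVP//B3LYP-D3(BJ)/def2-SVP in the gas phase was 2.3 kcal/mol too high.

What happens once the vibrations enter? The first stop is a 13.4 kcal/mol barrier in electronic energy with zero-point energy above the reactant at its lowest located minimum at ωB97M-V/def2-TZVP//B3LYP-D3(BJ)/def2-SVP in the gas phase. Next in line stands a 13.1 kcal/mol barrier in enthalpy above the reactant at its lowest located minimum at ωB97M-V/def2-TZVP//B3LYP-D3(BJ)/def2-SVP in the gas phase. Free energy then brings a 13.7 kcal/mol barrier in free energy (harmonic, 1 atm) above the reactant at its lowest located minimum at ωB97M-V/def2-TZVP//B3LYP-D3(BJ)/def2-SVP in the gas phase.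

What about the soft vibrations? Grimme's treatment places each vibration's entropy between that of a harmonic oscillator and that of a free rotor, the softer the vibration the closer to the rotor, while zero-point energy and enthalpy stay harmonic. With that treatment you find a 13.7 kcal/mol barrier in free energy (low modes after Grimme, 1 atm) above the reactant at its lowest located minimum at ωB97M-V/def2-TZVP//B3LYP-D3(BJ)/def2-SVP in the gas phase.

And the standard state? The harmonic treatment offers a 13.7 kcal/mol barrier in free energy (harmonic, 1 M) above the reactant at its lowest located minimum at ωB97M-V/def2-TZVP//B3LYP-D3(BJ)/def2-SVP in the gas phase. Grimme's treatment offers a 13.7 kcal/mol barrier in free energy (low modes after Grimme, 1 M) above the reactant at its lowest located minimum at ωB97M-V/def2-TZVP//B3LYP-D3(BJ)/def2-SVP in the gas phase.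

Where does the step lead? Your first figure is a reaction energy of -36.6 kcal/mol in electronic energy between the minima at the two ends of the path at B3LYP-D3(BJ)/def2-SVP in the gas phase. Your next figure is a reaction energy of -32.9 kcal/mol in electronic energy between the minima at the two ends of the path at ωB97M-V/def2-TZVP//B3LYP-D3(BJ)/def2-SVP in the gas phase. This step also shows a reaction energy of -28.8 kcal/mol in electronic energy between the separate, relaxed molecules of the two sides at ωB97M-V/def2-TZVP//B3LYP-D3(BJ)/def2-SVP in the gas phase. The blind forecast of -38.0 kcal/mol for the reaction energy in electronic energy between the separate, relaxed molecules of the two sides at ωB97M-V/def2-TZVP//B3LYP-D3(BJ)/def2-SVP in the gas phase was 9.2 kcal/mol too low.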